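Step to keep straight, starting from the drawing: `[O:8]=[CH2:5].CC(N)[C:4](N)([OH:9])[CH2:7]C>>C[CH2:7][CH2:5][OH:8].CC(N)[C:4](N)=[O:9]`. In one reactant, C4 carries four different groups: an amino group, the hydroxyl oxygen O9 with its hydrogen H9, the methylene carbon C7 of an ethyl group, and a neighbouring carbon bearing an amino group and a methyl group. The other reactant is formaldehyde, with two hydrogens on C5 and a double bond to O8.

Now the product side. C7 is bonded to C5 and O8 carries the former H9, and the ethyl group has become part of a straight three-carbon alcohol. C4 keeps its amino group and its neighbouring carbon, and O9 is now a carbonyl oxygen, giving an amide.

Bond by bond: C5-C7 forms and O8-H9 forms, while C4-C7 breaks and O9-H9 breaks. C4-O9 rises to a double bond and C5-O8 drops to a single bond. At the saddle point the reacting atoms form a ring of six atoms: C4, C7, C5, O8, H9 and O9.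

The saddle point and the minima on both sides were optimised at B3LYP-D3(BJ)/def2-SVP, in gas phase; every other level here is a single point on those geometries. Open questions for these notes: how high is the saddle point above the two separated molecules, and how far does that number differ from level to level? What separates the two sides in energy at each level?

Convention for everything below: barriers are counted from the separated molecules; unless something else is named they are given in electronic energy, in the gas phase, at B3LYP-D3(BJ)/def2-SVP.

Barriers, then. The optimised structures themselves give a barrier in electronic energy above the separated molecules at B3LYP-D3(BJ)/def2-SVP in the gas phase that comes to 51.3 kcal/mol. A single point on those geometries yields a barrier in electronic energy above the separated molecules at B3LYP/def2-SVP//B3LYP-D3(BJ)/def2-SVP in the gas phase that comes to 56.9 kcal/mol. The next single point brings a barrier in electronic energy above the separated molecules at M06-2X/def2-TZVP//B3LYP-D3(BJ)/def2-SVP in the gas phase that comes to 60.5 kcal/mol. The remaining one comes out as a barrier in electronic energy above the separated molecules at ωB97M-V/def2-TZVP//B3LYP-D3(BJ)/def2-SVP in the gas phase that comes to 61.5 kcal/mol.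

Now the two sides of the reaction, levels in the same order. The optimised minima give a -22.5 kcal/mol reaction energy in electronic energy between the separate, relaxed molecules of the two sides at B3LYP-D3(BJ)/def2-SVP in the gas phase. The calculation continues with a -25.8 kcal/mol reaction energy in electronic energy between the separate, relaxed molecules of the two sides at B3LYP/def2-SVP//B3LYP-D3(BJ)/def2-SVP in the gas phase. Next in line stands a -21.6 kcal/mol reaction energy in electronic energy between the separate, relaxed molecules of the two sides at M06-2X/def2-TZVP//B3LYP-D3(BJ)/def2-SVP in the gas phase. The list closes with a -21.1 kcal/mol reaction energy in electronic energy between the separate, relaxed molecules of the two sides at ωB97M-V/def2-TZVP//B3LYP-D3(BJ)/def2-SVP in the gas phase.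

Last, the shifts in the barrier, each one counted against the level of the geometry. What does the dispersion term do at this saddle point? At B3LYP-D3(BJ)/def2-SVP, in electronic energy, the D3(BJ) dispersion term lowers the barrier, counted from the separated molecules, by 5.6 kcal/mol. Next, in electronic energy in the gas phase, the change from B3LYP-D3(BJ)/def2-SVP to M06-2X/def2-TZVP//B3LYP-D3(BJ)/def2-SVP raises the barrier, counted from the separated molecules, by 9.2 kcal/mol. For the remaining level, in electronic energy in the gas phase, the change from B3LYP-D3(BJ)/def2-SVP to ωB97M-V/def2-TZVP//B3LYP-D3(BJ)/def2-SVP raises the barrier, counted from the separated molecules, by 10.2 kcal/mol.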